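`c1c[n:3][c:6]([N:4]=[N+:9]=[N-:1])o1>>c1c[n:3]2[n:1][n:9][n:4][c:6]2o1`

`COc1co[c:6]([N:4]=[N+:9]=[N-:1])[n:3]1>>COc1co[c:6]2[n:4][n:9][n:1][n:3]12`

Each of the two reactions drawn here, read from left to right, is an azide-tetrazole ring closure.

The single change between the two structures is one group on the oxazole ring: the ring carbon bonded to the ring nitrogen N3 bears a hydrogen atom in the hydrogen member and a methoxy group in the methoxy member. The group therefore stands next to N3, an atom that gains a bond, and on no atom of the azide. Each reactant is an oxazole, a five-membered ring of one oxygen, one nitrogen and three carbons, with an azide chain on the ring carbon between the oxygen and the nitrogen. In both members that carbon is C6, and the chain runs from C6 through N4 and N9 to the terminal atom N1. The one new bond, N3-N1, joins the ring nitrogen to the terminal azide nitrogen, and no bond breaks as drawn. In the same step C6-N4 rises to a double bond, and C6-N3 and N4-N9 each drop to a single bond. Each product is a fused bicycle in which a tetrazole ring of four nitrogens and one carbon shares one carbon-nitrogen bond with the oxazole ring. The hydrogen member gives this skeleton with hydrogen on both remaining ring carbons, and the methoxy member gives it with the methoxy group on the carbon bonded to N3.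

The numbers compared are electronic energies at B3LYP-D3(BJ)/def2-SVP; both members' barriers are counted from the reactant at its lowest located minimum; the geometries come from the gas phase for both media; which barrier is the lower is said only for gaps over 1.0 kcal/mol. In the gas phase the barrier is 29.5 kcal/mol for the hydrogen member and 31.2 kcal/mol for the methoxy member; the hydrogen member's is the lower by 1.7 kcal/mol. In a conductor-like polarizable continuum model of acetonitrile the calculation gives 28.5 kcal/mol for the hydrogen member and 30.3 kcal/mol for the methoxy member; the hydrogen member's is the lower by 1.8 kcal/mol. Set against the gas phase, the conductor-like model of acetonitrile moves the hydrogen member's barrier by -1.0 kcal/mol and the methoxy member's by -0.9 kcal/mol; with its sign, as the methoxy member's barrier less the hydrogen member's, the gap reads +1.7 kcal/mol and then +1.8 kcal/mol: a move of 0.1 kcal/mol. Over 424 counted pairs, made of 368 reactions of this class, a single barrier moves by a median of 1.0 kcal/mol, the gap of a pair by a median of 0.3 kcal/mol, signs left aside; eight of ten gaps stay within 0.5 kcal/mol; the order that is called in the gas phase, in 82 pairs, stands in the conductor-like model of acetonitrile in 59, is turned round in none and is too close to call in 23; this pair is among those counted. When a further pair of the class is taken up, the gap in the gas phase carries over to the conductor-like model of acetonitrile as it is, within 0.5 kcal/mol in eight cases of ten; a barrier by itself moves by 1.0 kcal/mol in the median, at least twice as far as a gap (0.3 kcal/mol); these numbers leave aside how near the continuum model comes to the truth. This pair's gap moves by 0.1 kcal/mol, within the allowance of 0.5 kcal/mol; the order of the two holds, with the hydrogen member the lower in the gas phase as in the conductor-like model of acetonitrile.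

How often such an estimate holds was counted on some computed cases of the class; for further cases it may hold less often.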